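`[CH2:4]=[N+:1]=[N-:8].CC(=O)O[CH:5]=[C:3](C)C`

Which bonds among C4, C5, C3, N1 and N8 have to be made and broken in `[CH2:4]=[N+:1]=[N-:8].CC(=O)O[CH:5]=[C:3](C)C>>CC(=O)O[C@H:5]1[CH2:4][N:1]=[N:8][C:3]1(C)C`?

The step drawn here, read from left to right, is a 1,3-dipolar cycloaddition of a diazo compound to an alkene.

What are the two molecules on the left? The diazo compound `[CH2:4]=[N+:1]=[N-:8]` is diazomethane. Its carbon, C4, bears two hydrogens and is double-bonded to N1, which carries the positive formal charge; the terminal nitrogen, N8, carries the negative one. The alkene `CC(=O)O[CH:5]=[C:3](C)C` has C5 and C3 as its doubly bonded carbons. C5 bears one hydrogen and the single-bonded oxygen of an ester group, and C3 bears two methyl groups.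

What stands on the right? There is one molecule, `CC(=O)O[C@H:5]1[CH2:4][N:1]=[N:8][C:3]1(C)C`, with a ring of five atoms: C5, C4, N1, N8 and C3. It has no formal charges, and the double bond of its ring joins N1 and N8.

Which bonds are new? Two bonds form: C4-C5 and N8-C3.

Which bonds are lost? No pair of atoms comes apart entirely. C4-N1 drops to a single bond, and C5-C3 drops to a single bond.

What does the drawing add at the reacting atoms? C5 is a stereocentre in the product, drawn with one configuration.

The geometries come from B3LYP-D3(BJ)/def2-SVP and stay the same at both levels; a reaction energy is the difference between the separate, relaxed molecules of the two sides; all energies are electronic energies in the gas phase. This step's reaction energy reads -33.6 kcal/mol at B3LYP-D3(BJ)/def2-SVP and -29.9 kcal/mol at B3LYP-D3(BJ)/def2-TZVP; that is a shift of +3.7 kcal/mol. Within the class, over 719 counted steps, the median shift is +4.7 kcal/mol, with eight of ten between +3.8 kcal/mol and +6.3 kcal/mol; among those counted, this step lies under that span. On a further step of the class, the reaction energy at B3LYP-D3(BJ)/def2-TZVP is estimated as the one at B3LYP-D3(BJ)/def2-SVP plus 4.7 kcal/mol, usually to within 1.6 kcal/mol, as far as that span reaches from the median; the margin tells how well the one level can stand in for the other in this class, not how accurate either is. On this step: -33.6 kcal/mol plus 4.7 kcal/mol gives -28.9 kcal/mol; the value computed at B3LYP-D3(BJ)/def2-TZVP is -29.9 kcal/mol, 1.0 kcal/mol away, inside the margin; since the margin is the span's longer side, a step beyond the end nearer the median can still lie inside it.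

How often such an estimate holds was counted on some computed cases of the class; for further cases it may hold less often.

B3LYP-D3(BJ)/def2-TZVP puts this step's reaction energy too high: on the same geometries ωB97M-V/def2-TZVP gives -40.7 kcal/mol.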